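The groups around the reacting atoms can be read straight off the drawing: `CC/[N:2]=[C:1](\C1OCCO1)[N:4](C)[C:5](C)=O>>CC[N:2](/[C:1](C1OCCO1)=[N:4]/C)[C:5](C)=O`. The step drawn here, read from left to right, is a 1,3-shift of an acyl group between the two nitrogens of an amidine. Start at the amidine carbon, C1. It has a double bond to N2, a single bond to N4, and a dioxolane ring as its third substituent. That ring counts five atoms: two oxygens, two methylene carbons and the carbon joined to both oxygens, and this last carbon is the point of attachment. None of the ring's bonds changes between the two sides of the arrow. N2 bears an ethyl group and, on the left, nothing else beyond C1. N4 bears three carbons: C1, a methyl group and C5, the carbonyl carbon of an acetyl group. C5 keeps its oxygen and its methyl group on both sides of the arrow. The ethyl group stays on N2 and the methyl group stays on N4. N2 and N4 are linked only through C1, and the acetyl carbon C5 is bonded to one of them on the left and to the other on the right. C5-N2 forms and C5-N4 breaks. N4-C1 rises to a double bond, and C1-N2 drops to a single bond. What is new in the product is this: N2 now bears the ethyl group and the acetyl group, and N4 bears the methyl group alone beyond C1.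

Barriers from the reactant at its lowest located minimum, in electronic energy, in the gas phase, on geometries optimised at B3LYP-D3(BJ)/def2-SVP. +0.7 kcal/mol: by so much this step's barrier moves from B3LYP-D3(BJ)/def2-SVP, 29.5 kcal/mol, to B3LYP-D3(BJ)/def2-TZVP, 30.2 kcal/mol. For that change the class's median is +0.2 kcal/mol over 49 steps computed alike; eight of ten lie between -0.4 kcal/mol and +1.0 kcal/mol; this step lies inside that span. The class's median move, +0.2 kcal/mol, is small: what counts on a next step of this class computed alike is the allowance: the barrier at B3LYP-D3(BJ)/def2-SVP with the median added came within 0.8 kcal/mol of the barrier at B3LYP-D3(BJ)/def2-TZVP in eight of ten or more of these steps. For this step too the sum came within the allowance: 29.7 kcal/mol, 0.5 kcal/mol from its barrier at B3LYP-D3(BJ)/def2-TZVP; with nothing added the two barriers lie 0.7 kcal/mol apart; this step is one of the 49 steps counted.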